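How do these two molecules turn into one ring, and which bonds change on the way?

Good question, and the place to begin is the drawing itself: `C[N-:3][N+:2]#[C:6]c1ccc(C#N)cc1.CN(C)[C:9]#[N:5]>>CN(C)[c:9]1[n:3](C)[n:2][c:6](-c2ccc(C#N)cc2)[n:5]1`. Read the left side atom by atom. In the first molecule, `C[N-:3][N+:2]#[C:6]c1ccc(C#N)cc1`, N3 carries a methyl group and a formal negative charge. Its neighbour N2 carries a formal positive charge and is joined by a triple bond to C6. C6 in turn bears a benzene ring, and that ring has a cyano group of its own at the position opposite C6. That outer cyano group stands unchanged on both sides of the arrow. In the second molecule, `CN(C)[C:9]#[N:5]`, C9 carries the dimethylamino group and is joined by a triple bond to N5.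

Now the right side. The product, `CN(C)[c:9]1[n:5][c:6](-c2ccc(C#N)cc2)[n:2][n:3]1C`, holds a five-membered ring. Walk around it and you meet N3, N2, C6, N5 and C9, with the methyl group still on N3, the dimethylamino group still on C9 and the benzene ring still on C6. Two bonds form, C6-N5 and N3-C9. C6-N2 and N5-C9 are drawn triple on the left and as bonds of the new ring on the right.

The step drawn here, read from left to right, is a 1,3-dipolar cycloaddition of a nitrile imine to a cyano group.

So much for the drawing; the rest comes from the calculation, and two conventions come along with it. Energies are given in electronic energy at B3LYP-D3(BJ)/def2-SVP in the gas phase and a barrier is counted from the complex of the two partners, unless something else is named. The charges are IAO charges and the bond orders are of Wiberg's kind, in the IAO basis. The path runs in one stage.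

Where does the transition state lie? The transition state comes at 17% of the stretch of the path in which the bonds change. How far have the bond changes come there? Judged by how far the bond changes have come at the transition state, 16% on average (under 40% early, over 60% late), the transition state is early; the per cent of the stretch says where it lies on the way, which is another measure. And how high does it stand? The calculation gives a 10.5 kcal/mol barrier in electronic energy above the complex of the two partners at B3LYP-D3(BJ)/def2-SVP in the gas phase. Beside that stands a 12.5 kcal/mol barrier in electronic energy above the complex of the two partners at ωB97M-V/def2-TZVP//B3LYP-D3(BJ)/def2-SVP in the gas phase.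

Now put your finger on C6 and N5, then on N3 and C9. 25% of the way along the stretch of the path in which the bonds change, the electronic energy at B3LYP-D3(BJ)/def2-SVP in the gas phase lies 8.5 kcal/mol above the complex of the two partners; C6-N5 measures 1.81 Å (bond order 0.53), N3-C9 measures 2.65 Å (0.13).

Do the two new bonds change together or one after the other? Along the path N3-C9 lags behind C6-N5. In detail, C6-N5 reaches half of its change at 29% of the stretch of the path in which the bonds change, and N3-C9 reaches half of its change at 73% of that stretch.

Now return to N3 and C9. 98% of the way along the stretch of the path in which the bonds change, the electronic energy at B3LYP-D3(BJ)/def2-SVP in the gas phase lies 58.0 kcal/mol below the complex of the two partners; C6-N5 measures 1.37 Å (bond order 1.24), N3-C9 measures 1.52 Å (1.09).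

The path goes on beyond the point at 98% of that stretch: the energy there is still 21.0 kcal/mol above the minimum at the product end of the path. For the whole step, the calculation finds a reaction energy of -79.0 kcal/mol in electronic energy between the minima at the two ends of the path at B3LYP-D3(BJ)/def2-SVP in the gas phase.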